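`Fc1c(F)c(F)c(S[C:6]([O:5][CH2:8][CH:9]=[CH2:2])=[S:4])c(F)c1F>>Fc1c(F)c(F)c(S[C:6](=[O:5])[S:4][CH2:2][CH:9]=[CH2:8])c(F)c1F`

`COC(=O)c1ccc(S[C:6]([O:5][CH2:8][CH:9]=[CH2:2])=[S:4])cc1>>COC(=O)c1ccc(S[C:6](=[O:5])[S:4][CH2:2][CH:9]=[CH2:8])cc1`

The pair shown is made of two reactions of a single class: from left to right as drawn, a [3,3] rearrangement of an O-allylic thiono compound to the S-allylic thiolo compound, drawn as one step each time.

Both reactions share one core: a central carbon, C6, bonded to O5, to S4 and to an unlabelled sulfur atom that bears an aromatic ring. On each left-hand side, C6 is doubly bonded to S4 and singly bonded to O5, and O5 carries a chain of three carbons through C8, with C9 in the middle and a double bond from C9 to the terminal C2. Each right-hand side holds the same atoms as its left-hand side, connected differently. It has a new bond, S4-C2, and O5-C8 is gone. C6-O5 rises to a double bond, and S4-C6 drops to a single bond. C8-C9 rises to a double bond, and C9-C2 drops to a single bond. The one group changed from one member to the other is the aromatic ring on the unlabelled sulfur. In the pentafluorophenyl member it is a benzene ring with fluorine on all five remaining ring carbons; in the 4-(methoxycarbonyl)phenyl member it is a benzene ring with a methoxycarbonyl group on the carbon opposite the sulfur. On both sides of both reactions this group sits further off from the atoms whose bonds change: the unlabelled sulfur stands between the ring and C6.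

Structures are not part of the comparison: reactants and products are the gas-phase ones in both media; the level B3LYP-D3(BJ)/def2-SVP and electronic energy are common to the four reaction energies; one definition serves both members: right-hand side less left-hand side, taken between the reactant and the product, each at its lowest located minimum; lower means further towards the negative; at 1.0 kcal/mol or less apart, two reaction energies are too close to call.

In the gas phase the reaction energy of the pentafluorophenyl member is -13.1 kcal/mol and that of the 4-(methoxycarbonyl)phenyl member -12.4 kcal/mol; neither is named as the lower, since 0.7 kcal/mol is too close to call.

The pentafluorophenyl member's reaction energy in a conductor-like polarizable continuum model of acetonitrile amounts to -13.2 kcal/mol, the 4-(methoxycarbonyl)phenyl member's to -12.1 kcal/mol; the pentafluorophenyl member's reaction energy is the lower of the two, by 1.1 kcal/mol.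

On paper, the 4-(methoxycarbonyl)phenyl member's reaction forwards and the pentafluorophenyl member's backwards add up to an exchange, whose energy is the 4-(methoxycarbonyl)phenyl member's reaction energy less the pentafluorophenyl member's.

As the medium changes, the pentafluorophenyl member's reaction energy shifts by -0.1 kcal/mol, the 4-(methoxycarbonyl)phenyl member's by +0.3 kcal/mol; with its sign, the difference is +0.7 kcal/mol before and +1.1 kcal/mol after the change, 0.4 kcal/mol apart.

Within the class (143 counted pairs from 121 reactions), one reaction energy shifts by 0.4 kcal/mol and a pair's difference by 0.3 kcal/mol (median sizes); in eight pairs out of ten the difference changes by 0.6 kcal/mol at most; a lower member can be named in the gas phase in 64 pairs: in the conductor-like model of acetonitrile the same member is lower in 52, the other in none, and the call is too close in 12; this pair was itself counted.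

If the pair is a new one of this class, estimate the difference in the conductor-like model of acetonitrile by the one in the gas phase; eight times out of ten the two lie within 0.6 kcal/mol; the ranking is kept in 52 of 64 ranked pairs; single reaction energies are shifted more, but less than twice as much: 0.4 kcal/mol against 0.3 kcal/mol in the median; the 0.6 kcal/mol reflects how the differences scatter, not how accurate the continuum model is.

In this pair the difference changes by 0.4 kcal/mol, within the rule's 0.6 kcal/mol; in the gas phase no lower member can be named, while in the conductor-like model of acetonitrile the pentafluorophenyl member lies lower.

How often such an estimate holds was counted on some computed cases of the class; for further cases it may hold less often.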